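`CC(C)/[CH:2]=[S+:5]/[O-:4].C/[CH:8]=[CH:1]\C(F)(F)F>>CC(C)[C@H:2]1[S:5][O:4][C@@H:8](C)[C@H:1]1C(F)(F)F`

`CC(C)/[CH:2]=[S+:5]/[O-:4].C/[CH:8]=[CH:1]\OC(F)(F)F>>CC(C)[C@@H:2]1[S:5][O:4][C@H:8](C)[C@@H:1]1OC(F)(F)F`

The two reactions drawn here belong to one class: read from left to right, each is a 1,3-dipolar cycloaddition of a sulfine (a thiocarbonyl oxide) to an alkene.

One group is all that changes between the two structures: the trifluoromethyl member has a trifluoromethyl group on C1 of the alkene, and the trifluoromethoxy member has a trifluoromethoxy group on that same carbon, joined through its oxygen. The rest of the drawing is common to both. The sulfine carries an isopropyl group on its carbon, C2. That carbon is double-bonded to S5, which bears a positive charge, and S5 is bonded to O4, which bears a negative charge. The alkene has a methyl group on C8 and the changed group on C1. In both reactions two new bonds form, C2-C1 and O4-C8. C2-S5 drops to a single bond, and C1-C8 drops to a single bond. All the atoms of both partners stay in the product, and each atom keeps its old neighbours. The changed group sits directly on C1, an end of the new C2-C1 bond, and one atom away from C8. Each product is a saturated five-membered ring running S5, O4, C8, C1, C2, with the isopropyl group on C2, the methyl group on C8 and the changed group on C1.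

Either member's barrier starts from the separated molecules; the energies at both levels rest on the geometries optimised at B3LYP-D3(BJ)/def2-SVP; the numbers compared are electronic energies in the gas phase; which barrier is the lower is said only for gaps over 1.0 kcal/mol.

At B3LYP/def2-SVP the calculation gives 15.1 kcal/mol for the trifluoromethyl member and 19.1 kcal/mol for the trifluoromethoxy member: the two lie 4.0 kcal/mol apart, and the trifluoromethyl member has the lower barrier.

At B3LYP-D3(BJ)/def2-SVP one finds a barrier of 4.7 kcal/mol for the trifluoromethyl member and of 8.5 kcal/mol for the trifluoromethoxy member; the gap is 3.8 kcal/mol, and the lower barrier is the trifluoromethyl member's.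

The trifluoromethyl member's barrier moves by -10.4 kcal/mol from B3LYP/def2-SVP to B3LYP-D3(BJ)/def2-SVP, the trifluoromethoxy member's by -10.6 kcal/mol; with its sign, as the trifluoromethoxy member's barrier less the trifluoromethyl member's, the gap reads +4.0 kcal/mol and then +3.8 kcal/mol: a move of 0.2 kcal/mol.

Across 436 counted pairs of 356 reactions in this class, the sizes of the moves have these medians: 10.2 kcal/mol for a barrier, 0.6 kcal/mol for a gap; for eight of ten gaps the move is 1.1 kcal/mol or less; of the 280 pairs whose gap is called at B3LYP/def2-SVP, the order is kept at B3LYP-D3(BJ)/def2-SVP by 250, turned round by none and too close to call for 30; this pair is among those counted.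

With a further pair of the class in view, carry the gap over from B3LYP/def2-SVP to B3LYP-D3(BJ)/def2-SVP unchanged and allow 1.1 kcal/mol, which covers eight cases of ten; the barriers themselves move at least twice as far: 10.2 kcal/mol in the median against 0.6 kcal/mol; none of these numbers says how accurate either level is.

Worked on this pair: a move of 0.2 kcal/mol, within the 1.1 kcal/mol that eight of ten keep; the order of the two holds, with the trifluoromethyl member the lower at B3LYP/def2-SVP as at B3LYP-D3(BJ)/def2-SVP.

How often such an estimate holds was counted on some computed cases of the class; for further cases it may hold less often.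

The def2-SVP basis is too small for the bonds of oxidised sulfur. With the geometries unchanged, a better level, ωB97M-V/def2-TZVP, gives barriers of 17.7 kcal/mol for the trifluoromethyl member and 20.1 kcal/mol for the trifluoromethoxy member.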